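`[CH3:5][OH:8].C[C@H](c1ccoc1)[CH:4]=[O:6]>>[CH2:5]=[O:8].C[C@H](c1ccoc1)[CH2:4][OH:6]`

`[CH3:5][OH:8].C[C@H](Br)[CH:4]=[O:6]>>[CH2:5]=[O:8].C[C@H](Br)[CH2:4][OH:6]`

Taken from left to right as drawn, the one reaction is an uncatalysed transfer of two hydrogens from an alcohol to a carbonyl group and so is the other.

Same in both: methanol stands on the left-hand side next to an aldehyde, and formaldehyde stands on the right-hand side next to a primary alcohol. The reacting heavy atoms carry the same labels too: C5 and O8 in methanol (the hydrogens that leave them are called H5 and H8), C4 and O6 in the aldehyde group. New on the right-hand side are the bonds H5-C4 and H8-O6. Gone from it are H5-C5 and O8-H8. C5-O8 rises to a double bond and C4-O6 drops to a single bond, so C5 ends up as the formaldehyde carbon and C4 as a methylene carbon bearing the hydroxyl group. The one group changed: a 3-furyl group, a five-membered ring with one oxygen, in the 3-furyl member, and a bromine atom in the bromo member. It sits on the carbon bonded to C4, on both sides of each reaction: next to a reacting atom, and itself on none.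

Which member has the lower, that is the more negative, reaction energy is said only for differences above 1.0 kcal/mol; the four numbers rest on the structures optimised at B3LYP-D3(BJ)/def2-SVP; both reaction energies are defined alike: the difference between the separate, relaxed molecules of the two sides, with the left-hand side subtracted; the four reaction energies are electronic energies, computed for the gas phase.

At B3LYP-D3(BJ)/def2-SVP the 3-furyl member shows a reaction energy of 3.7 kcal/mol, the bromo member one of 1.4 kcal/mol: the bromo member is lower in reaction energy by 2.3 kcal/mol.

For the reaction energy at B3LYP-D3(BJ)/def2-TZVP the calculation returns 4.9 kcal/mol for the 3-furyl member and 2.5 kcal/mol for the bromo member, so that the bromo member lies 2.4 kcal/mol lower.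

The difference, the bromo member's reaction energy less the 3-furyl member's, is what a formal exchange would cost or give: the bromo member's reaction forwards together with the 3-furyl member's backwards.

Between B3LYP-D3(BJ)/def2-SVP and B3LYP-D3(BJ)/def2-TZVP the shifts in reaction energy are +1.2 kcal/mol for the 3-furyl member, +1.1 kcal/mol for the bromo member; that takes the difference from -2.3 kcal/mol to -2.4 kcal/mol: a change of 0.1 kcal/mol.

For 249 pairs from 225 reactions of the class, signs aside, the median is 1.0 kcal/mol for a reaction energy's shift and 0.4 kcal/mol for a difference's change, and 0.8 kcal/mol bounds the change in eight pairs out of ten; a lower member is named at B3LYP-D3(BJ)/def2-SVP in 157 pairs; at B3LYP-D3(BJ)/def2-TZVP that member stays lower in 146, gives way in none, and the call is too close in 11; this pair was itself counted.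

For one more pair from the class, estimate the difference at B3LYP-D3(BJ)/def2-TZVP by the one at B3LYP-D3(BJ)/def2-SVP; eight times out of ten the two lie within 0.8 kcal/mol; the lower member stays the lower in 146 of 157 pairs that can be ranked; for a single reaction energy the median shift is 1.0 kcal/mol, two times the difference's 0.4 kcal/mol or more; the accuracy of either level is not what these counts test.

This pair: a change of 0.1 kcal/mol in the difference, within the 0.8 kcal/mol that covers eight pairs in ten; the bromo member stays the lower member, at B3LYP-D3(BJ)/def2-SVP and at B3LYP-D3(BJ)/def2-TZVP.

How often such an estimate holds was counted on some computed cases of the class; for further cases it may hold less often.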